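`CO[C:11]1=[C:2](C)[C@H:1]2[C:4](=O)[O:5][C@:3]1(C(F)(F)F)[CH:6]=[CH:8]2`

What happens to the barrier for losing carbon dioxide when the trifluoromethyl group on C3 is replaced by a methoxy group?

Good question, and we can begin with the drawing alone. The trifluoromethyl member reacts as `CO[C:11]1=[C:2](C)[C@H:1]2[C:4](=O)[O:5][C@:3]1(C(F)(F)F)[CH:6]=[CH:8]2>>O=[C:4]=[O:5].CO[c:11]1[c:3](C(F)(F)F)[cH:6][cH:8][cH:1][c:2]1C`, and the methoxy member starts from `CO[C:11]1=[C:2](C)[C@@H:1]2[CH:8]=[CH:6][C@@:3]1(OC)[O:5][C:4]2=O`. Two bonds break in this step: C1-C4 and C3-O5. C4 and O5 leave with the carbonyl oxygen as carbon dioxide, and the remaining ring becomes a benzene ring. Now look at the neighbours. The varied group stands on C3 itself, an atom that loses a bond. Next to C3 sits C11 with its methoxy group, and next to C1 sits C2 with its methyl group. Those two groups are the same in both members.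

What would one expect from the structures alone? The forecaster pictured positive character building up at C3 as C3-O5 stretched. The forecaster reasoned that the lone pair of the methoxy oxygen would spill into the emptying orbital at C3. The forecaster expected the trifluoromethyl group to withdraw density and make C3 reluctant to carry that charge. The forecaster concluded that the methoxy member would have the lower barrier and that the gap would be a clear one.

Unless something else is named, an energy here is an electronic energy at ωB97M-V/def2-TZVP on geometries from B3LYP-D3(BJ)/def2-SVP in the gas phase, and a barrier is counted from the reactant at its lowest located minimum. The blind forecast that the methoxy member would have the lower barrier holds: the barrier in electronic energy above the reactant at its lowest located minimum at ωB97M-V/def2-TZVP//B3LYP-D3(BJ)/def2-SVP in the gas phase for the trifluoromethyl member, 20.8 kcal/mol, is higher than that for the methoxy member, 12.4 kcal/mol. As to the size of the gap, the blind forecast of 4.0 kcal/mol for the gap by which the methoxy member would lie below the other, both barriers taken in electronic energy above the reactant at its lowest located minimum at ωB97M-V/def2-TZVP//B3LYP-D3(BJ)/def2-SVP in the gas phase, came out 4.4 kcal/mol too small. In the calculation, the barrier in electronic energy above the reactant at its lowest located minimum at ωB97M-V/def2-TZVP//B3LYP-D3(BJ)/def2-SVP in the gas phase of the methoxy member lies 8.4 kcal/mol below that of the trifluoromethyl member.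

Now take each transition state, one bond at a time. The varied group stands on C3. The bond to ask about next is C3-O5. C3-O5 at the transition state of the trifluoromethyl member, 1.92 Å, and that bond at the transition state of the methoxy member, 1.92 Å, are about the same. That leaves the other breaking bond, C1-C4. C1-C4 at the transition state of the trifluoromethyl member, 1.73 Å, is longer than that bond at the transition state of the methoxy member, 1.65 Å.

How far have the two bonds come in terms of bonding? Bond orders are Wiberg bond orders in the IAO basis, at B3LYP-D3(BJ)/def2-SVP. Member by member, at the transition state of the trifluoromethyl member, C1-C4 is less advanced than C3-O5, and at the transition state of the methoxy member, C1-C4 is less advanced than C3-O5. Taking the two breaking bonds as a pair, the mean share of their change in bond order that the two breaking bonds have made at the transition state of the trifluoromethyl member, 39%, is larger than that at the transition state of the methoxy member, 33%.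

How evenly do the two bonds change? The synchronicity at the transition state of the methoxy member, 0.50, is smaller than that at the transition state of the trifluoromethyl member, 0.69. Where on the path does the saddle point sit? The transition state is early in both members. And where does the step end? The reaction energy in electronic energy between the separate, relaxed molecules of the two sides at ωB97M-V/def2-TZVP//B3LYP-D3(BJ)/def2-SVP in the gas phase for the trifluoromethyl member, -45.5 kcal/mol, is lower than that for the methoxy member, -38.9 kcal/mol.

Does the barrier go along with the C1-C4 distance at the transition state?

In this pair the lower barrier in electronic energy above the reactant at its lowest located minimum at ωB97M-V/def2-TZVP//B3LYP-D3(BJ)/def2-SVP in the gas phase goes with the shorter C1-C4 distance at the transition state.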